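Bonds to track in `C[C:9](C)(C[CH:7]=[O:6])[CH:5]=O>>C[C:9]1(C)C[C@H:7]1[O:6][CH:5]=O`: C9-C7, C5-O6, C9-C5 and C7-O6.

Sorted by what happens to the bonds, this step stands with steps that start from one molecule, from two public data sets, recomputed alike, in which likewise a carbon-carbon bond forms, a carbon-oxygen bond forms, a carbon-carbon bond breaks and a carbon-oxygen double bond becomes a single bond. The class takes in which changing bonds share an atom and leaves out all else in a structure; in size the members go up to 10 non-hydrogen atoms.

The reactant is a dialdehyde on a four-carbon chain. C9 is a quaternary carbon: it carries two methyl groups, the aldehyde carbon C5 and a methylene group. That methylene group is bonded to C7, the other aldehyde carbon, which bears one hydrogen and is double-bonded to O6. C5 bears one hydrogen and its own carbonyl oxygen, and C9 is its only carbon neighbour. C9-C5 breaks, which takes the formyl group off the quaternary carbon. C5 goes over to O6: C5-O6 forms. C7-O6 drops to a single bond. C9-C7 forms between the quaternary carbon and the old carbonyl carbon, two atoms that the methylene group already links. At the saddle point the reacting atoms C9, C5, O6 and C7 form a ring of four atoms. New in the product are a three-membered carbon ring, made up of C9, the methylene carbon and C7, and a formate ester on that ring: C7 now bears O6 and one hydrogen, with a defined configuration as drawn, and C5 now bears O6 beside its hydrogen and carbonyl oxygen.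

Both barriers are electronic energies in the gas phase, counted from the minimum at the reactant end of the path, on geometries from B3LYP-D3(BJ)/def2-SVP. At B3LYP/def2-SVP this step's barrier is 69.8 kcal/mol, at B3LYP-D3(BJ)/def2-SVP 70.0 kcal/mol: a move by +0.2 kcal/mol. For that change the class's median is -0.1 kcal/mol over 119 steps computed alike; eight of ten lie between -1.0 kcal/mol and +0.4 kcal/mol; this step lies inside that span. In the median the class hardly moves, by -0.1 kcal/mol: what matters is the allowance; what carries over to a next step computed alike is the barrier at B3LYP/def2-SVP plus the class's median, with an allowance of 0.9 kcal/mol, as an estimate of the barrier at B3LYP-D3(BJ)/def2-SVP: of the steps counted, eight of ten or more bear that out. If nothing is added, this step's barrier at B3LYP/def2-SVP is 0.2 kcal/mol off the one at B3LYP-D3(BJ)/def2-SVP; with the median added the sum reads 69.7 kcal/mol and misses by 0.3 kcal/mol: within the allowance; here the barrier at B3LYP/def2-SVP taken as it is lies nearer than the sum. This step belongs to the 119 steps counted.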